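`CC[C:7](=[O:2])/[CH:5]=[C:4](/C)[O:6][C:3](=O)c1ccc(Cl)cc1>>CC/[C:7]([O:2][C:3](=O)c1ccc(Cl)cc1)=[CH:5]/[C:4](C)=[O:6]`

`CC[C:7](=[O:2])/[CH:5]=[C:4](/C)[O:6][C:3](=O)CC#N>>CC/[C:7]([O:2][C:3](=O)CC#N)=[CH:5]/[C:4](C)=[O:6]`

As drawn, from left to right, either reaction is a 1,5-shift of an acyl group between the two oxygens of an enol ester of a 1,3-dicarbonyl compound.

The 4-chlorophenyl member and the cyanomethyl member share one six-carbon chain and one set of reacting atoms. In each reactant, C7 carries an ethyl group and the ketone oxygen O2. C7 is joined to C5, which bears one hydrogen, and C5 is double-bonded to C4. C4 carries a methyl group and the oxygen O6, and O6 is the ester oxygen, joined to the acyl carbon C3, which has a carbonyl oxygen of its own. In the one step of either reaction, O2-C3 forms and O6-C3 breaks, so the acyl group passes from O6 to O2. In the same step, C7-C5 rises to a double bond and C4-O6 rises to a double bond, while O2-C7 drops to a single bond and C5-C4 drops to a single bond. The one group that is changed sits directly on C3, the atom that moves between the two oxygens. In the 4-chlorophenyl member, C3 is bonded to a carbon of a six-membered aromatic ring, with the chlorine on the ring carbon opposite. In the cyanomethyl member, C3 is bonded to a methylene carbon that carries the cyano group. Each product is an isomer of its reactant and again an enol ester: O2 is now the ester oxygen on C7, next to the ethyl group, and O6 is the ketone oxygen on C4, next to the methyl group.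

A barrier means, for both members, the height above the reactant at its lowest located minimum; gaps of 1.0 kcal/mol or less are left uncalled; each structure is the one optimised at B3LYP-D3(BJ)/def2-SVP, whatever the level of its energy; the numbers compared are electronic energies in the gas phase. At B3LYP-D3(BJ)/def2-SVP, the 4-chlorophenyl member has a barrier of 15.4 kcal/mol and the cyanomethyl member one of 10.7 kcal/mol, a gap of 4.7 kcal/mol with the cyanomethyl member as the lower. The barriers at B3LYP-D3(BJ)/def2-TZVP are 15.1 kcal/mol for the 4-chlorophenyl member and 10.8 kcal/mol for the cyanomethyl member: the cyanomethyl member has the lower barrier, by 4.3 kcal/mol. The change from B3LYP-D3(BJ)/def2-SVP to B3LYP-D3(BJ)/def2-TZVP moves the 4-chlorophenyl member's barrier by -0.3 kcal/mol and the cyanomethyl member's by +0.1 kcal/mol; the gap between the two, counted as the cyanomethyl member's barrier less the 4-chlorophenyl member's, changes from -4.7 kcal/mol to -4.3 kcal/mol, by 0.4 kcal/mol. With 311 pairs of 235 reactions of this class counted, 0.3 kcal/mol is the median size of a barrier's move and 0.3 kcal/mol that of a gap's; eight of ten gaps move by 0.7 kcal/mol or less; among the 175 pairs with a called gap at B3LYP-D3(BJ)/def2-SVP the order is the same at B3LYP-D3(BJ)/def2-TZVP for 144, the other way round for none and too close to call for 31; the count takes in this pair too. Turning to a further pair of the class, the gap at B3LYP-D3(BJ)/def2-SVP stands for the gap at B3LYP-D3(BJ)/def2-TZVP, give or take 0.7 kcal/mol in eight cases of ten; the barriers themselves move no further in this class: 0.3 kcal/mol in the median against 0.3 kcal/mol; the 0.7 kcal/mol comes from the spread of the gaps' moves and says nothing of the error of either level. The gap of this pair moves by 0.4 kcal/mol, which lies within the 0.7 kcal/mol that covers eight cases of ten; the order of the two holds, with the cyanomethyl member the lower at B3LYP-D3(BJ)/def2-SVP as at B3LYP-D3(BJ)/def2-TZVP.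

How often such an estimate holds was counted on some computed cases of the class; for further cases it may hold less often.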